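Begin with what the forecaster had in front of it: the structures, the bonds that change, the level, the medium and the question asked. What it lacked was any number of the calculation. You start from the same place, so take the drawing as it stands: `C[C:7](C)=[S+:9][O-:1].C[C:3]#[C:2]c1ccc(Cl)cc1>>C[C:7]1(C)[S:9][O:1][C:2](c2ccc(Cl)cc2)=[C:3]1C`.

As drawn, from left to right, this step is a 1,3-dipolar cycloaddition of a sulfine (a thiocarbonyl oxide) to an alkyne. Partner A is `C[C:7](C)=[S+:9][O-:1]`, which bears O1, C7 and S9, and partner B is `C[C:3]#[C:2]c1ccc(Cl)cc1`, which bears C2 and C3.

Read the drawing with me. What can you see without any computer? In partner A, C7 carries two methyl groups and a double bond to S9, and S9 carries O1. In partner B, a triple bond joins C3 and C2. C3 carries a methyl group, and C2 carries the chlorophenyl ring. Two bonds form, C7-C3 and O1-C2. C7-S9 drops to a single bond. C3-C2 is a triple bond on the left of the arrow and a double bond on the right. The product is a five-membered ring made of C7, S9, O1, C2 and C3.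

What would a chemist make of this with nothing but the drawing? The forecaster reasoned that C7 would be the soft end of the dipole and O1 the hard end. It expected C7 to seek the methyl-bearing C3. It expected O1 to meet C2 because positive character could spread there into the chlorophenyl ring. The forecaster reasoned that O1 would be a weak nucleophilic end. It thought C2 would develop its electron demand only as C7-C3 formed. The carbon-carbon bond should therefore be the leading one, and the carbon-oxygen distance should stay clearly longer at the saddle point. The forecaster also expected the methyl groups on C7 and C3 to lengthen the carbon-carbon distance somewhat. How far along the path would the saddle point lie? The forecaster expected moderate pyramidalization at C7 and only partial bending of the alkyne, and it judged that a central position. And the height? The forecaster judged that sulfines would be weak dipoles and that this alkyne would be unactivated, and it inferred a figure for the barrier from that.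

Now you can open the calculation. The path has a single stage. Its saddle point has a single imaginary frequency of 395i cm-1. What moves in that mode? Of the stretching of the two forming bonds in the imaginary mode, C7-C3 makes up 68%.

Take the carbon-carbon bond. The optimised structure has C7-C3 measuring 2.21 Å at the transition state, and the other end of the step has C7-C3 measuring 1.53 Å at the product end of the path. The blind forecast of 2.22 Å for C7-C3 at the transition state is 0.01 Å longer than the calculated value and counts as a hit.

Now the carbon-oxygen bond. At the saddle point you find O1-C2 measuring 2.23 Å, and in the ring you find O1-C2 measuring 1.37 Å at the product end of the path. The blind forecast of 2.48 Å for O1-C2 at the transition state is 0.25 Å longer than the calculated value.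

Lengths are one measure, and bond orders are another. The charges are IAO charges and the bond orders are of Wiberg's kind, in the IAO basis, at B3LYP-D3(BJ)/def2-SVP. How far have the two new bonds come? The computed saddle point has C7-C3 with a bond order of 0.35 at the transition state, beside O1-C2 with a bond order of 0.26. And the bonds of the dipole and the alkyne? There you read C7-S9 with a bond order of 1.27, C3-C2 with a bond order of 2.34 and S9-O1 with a bond order of 1.14. Put the new bonds on a scale from start to finish. C7-C3 has covered 36% of the way to its product bond order, and O1-C2 has covered 25% of the way to its product bond order. On average the two forming bonds stand at 31% of their change in bond order. The blind forecast that the transition state would be central does not hold: the saddle point is early.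

Next, look at the electrons. Which way does charge move between the partners? Partner A has taken up 0.04 e of charge at the transition state, and partner B has given up 0.04 e of charge at the transition state. On the orbital side, the gap from the HOMO of partner A to the LUMO of partner B at B3LYP-D3(BJ)/def2-SVP, 5.3 eV, is larger than the gap from the HOMO of partner B to the LUMO of partner A at B3LYP-D3(BJ)/def2-SVP, 4.5 eV.

That leaves the energies, so fix the convention now. Unless something else is named, an energy here is an electronic energy at ωB97M-V/def2-TZVP on geometries from B3LYP-D3(BJ)/def2-SVP in the gas phase, and a barrier is counted from the complex of the two partners. What does it cost to bend the two partners into this shape, and what do they get back from each other? The 15.6 kcal/mol of electronic energy to distort partner A, the 15.3 kcal/mol of electronic energy to distort partner B and the electronic interaction energy of -15.2 kcal/mol between them add up to the barrier of 15.7 kcal/mol in electronic energy above the separated molecules at B3LYP-D3(BJ)/def2-SVP in the gas phase.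

Where does the whole step end? The calculation reaches a reaction energy in electronic energy between the minima at the two ends of the path at ωB97M-V/def2-TZVP//B3LYP-D3(BJ)/def2-SVP in the gas phase that comes to -38.6 kcal/mol.

And how high is the climb from the complex? The calculation gives a barrier of 32.5 kcal/mol in electronic energy above the complex of the two partners at ωB97M-V/def2-TZVP//B3LYP-D3(BJ)/def2-SVP in the gas phase. The blind forecast of 22.0 kcal/mol for the barrier in electronic energy above the complex of the two partners at ωB97M-V/def2-TZVP//B3LYP-D3(BJ)/def2-SVP in the gas phase lies 10.5 kcal/mol under the calculated value.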